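Student: What does swapping the methoxy group on the alkene for an ethyl group do to this cycloaddition, and what differs at the transition state?

Tutor: Start with the drawing: `c1ccc([C:1]#[N+:5][S-:8])cc1.CO[C:6](C)=[CH2:9]>>CO[C@:6]1(C)[C:1](c2ccccc2)=[N:5][S:8][CH2:9]1`. The nitrile carbon C1 carries a phenyl group and is joined to N5, which is joined to S8. On the alkene, C6 carries a methyl group and a methoxy group, and C9 is a bare methylene end. Two bonds form, C1-C6 and S8-C9, and in the same step C6-C9 drops to a single bond and C1-N5 drops from a triple to a double bond. The second reaction uses `[CH2:9]=[C:6](C)CC`, with an ethyl group on C6 in place of the methoxy group. The group that varies therefore sits directly on C6, an atom of the new C1-C6 bond.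

The forecaster reasoned that the oxygen lone pair would raise the occupied frontier orbital of the methoxy alkene. It thought that the alkene donating into the dipole was the controlling interaction, and it argued that a higher donor level would narrow the controlling gap. The forecaster expected the methoxy alkene to lose some conjugation as C6 pyramidalized. The forecaster argued that sulfur going to C9 would mute the benefit. It concluded that the methoxy member would have the lower barrier, and it estimated the gap between the two.

For the energies, the level is ωB97M-V/def2-TZVP//B3LYP-D3(BJ)/def2-SVP in the gas phase, the energies are given in electronic energy and a barrier is counted from the separated molecules, unless something else is named. The blind forecast that the methoxy member would have the lower barrier does not hold: the barrier in electronic energy above the separated molecules at ωB97M-V/def2-TZVP//B3LYP-D3(BJ)/def2-SVP in the gas phase for the methoxy member, 16.6 kcal/mol, is higher than that for the ethyl member, 13.4 kcal/mol. On the size of the gap, the blind forecast of 1.5 kcal/mol for the gap by which the methoxy member would lie below the other, both barriers taken in electronic energy above the separated molecules at ωB97M-V/def2-TZVP//B3LYP-D3(BJ)/def2-SVP in the gas phase, came out 4.7 kcal/mol too large. Going from one member to the other, the barrier in electronic energy above the separated molecules at ωB97M-V/def2-TZVP//B3LYP-D3(BJ)/def2-SVP in the gas phase of the ethyl member lies 3.2 kcal/mol below that of the methoxy member. A second pair of energies stands beside these: the barrier in electronic energy above the separated molecules at B3LYP-D3(BJ)/def2-SVP in the gas phase for the methoxy member, 11.2 kcal/mol, is higher than that for the ethyl member, 9.6 kcal/mol.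

Now the transition states, with the new bonds C1-C6 and S8-C9 in view. For these, the charges are IAO charges and the bond orders are of Wiberg's kind, in the IAO basis, at B3LYP-D3(BJ)/def2-SVP. The transition state is early in both members. The two members are about the same in the share of its change in bond order that C1-C6 has made, the share of its change in bond order that S8-C9 has made, the charge on C1 and the charge on S8, all at the transition state. At the transition state of the ethyl member, S8-C9 and C1-C6 are about equally far along.

The step ends in `CO[C@@]1(C)CSN=C1c1ccccc1` for the methoxy member and in `CC[C@@]1(C)CSN=C1c1ccccc1` for the ethyl member, and the reaction energy in electronic energy between the separate, relaxed molecules of the two sides at ωB97M-V/def2-TZVP//B3LYP-D3(BJ)/def2-SVP in the gas phase for the ethyl member, -47.8 kcal/mol, is lower than that for the methoxy member, -45.3 kcal/mol.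

Back at the transition state, the atom that carries the varied group is C6: the charge on C6 at the transition state of the methoxy member, 0.18 e, is more positive than that at the transition state of the ethyl member, 0.00 e. At the methylene end, the charge on C9 at the transition state of the methoxy member, -0.35 e, is more negative than that at the transition state of the ethyl member, -0.29 e.

How does the charge on C9 at the transition state stand beside the barrier in this pair?

In this pair the lower barrier in electronic energy above the separated molecules at ωB97M-V/def2-TZVP//B3LYP-D3(BJ)/def2-SVP in the gas phase goes with the less negative charge on C9 at the transition state.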